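As drawn, a trifluoromethyl group sits on a reacting carbon of the ring and a bromine on a reacting carbon of the alkyne: `O=c1o[cH:7][cH:6][cH:4][c:1]1C(F)(F)F.C[C:2]#[C:9]Br>>C[C:2]1=[C:9](Br)[C@@H:7]2OC(=O)[C@@:1]1(C(F)(F)F)[CH:4]=[CH:6]2`.

As drawn, from left to right, this step is a Diels-Alder reaction of a 2-pyrone with an alkyne.

The pyrone `O=c1o[cH:7][cH:6][cH:4][c:1]1C(F)(F)F` is a six-membered ring of five carbons and one oxygen. Going round it, the carbonyl carbon is bonded to the ring oxygen, the ring oxygen to C7, C7 to C6, C6 to C4, C4 to C1, and C1 back to the carbonyl carbon. The trifluoromethyl group stands on C1, which carries no hydrogen and has the carbonyl carbon as a neighbour. C7, at the other end of the diene unit, carries a hydrogen and the ring oxygen. C4 and C6 lie between these two carbons and carry one hydrogen each. The alkyne `C[C:2]#[C:9]Br` has a methyl group on C2 and a bromine on C9.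

The labels pair the ends of the two molecules: C1 bonds to C2, and C7 bonds to C9. The carbon bearing the trifluoromethyl group thus meets the carbon bearing the methyl group, and the carbon bearing the ring oxygen meets the carbon bearing the bromine. Two bonds form, C1-C2 and C7-C9, and no bond of the drawn structures breaks. The bonds of the ring change order as well: C1-C4 drops to a single bond, C6-C7 drops to a single bond, and C4-C6 rises to a double bond. C2-C9, a triple bond in the alkyne, stands as a double bond in the product, with the methyl group still on C2 and the bromine still on C9.

In the product `C[C:2]1=[C:9](Br)[C@@H:7]2OC(=O)[C@@:1]1(C(F)(F)F)[CH:4]=[CH:6]2`, three bridges join C1 and C7: the pair C2 and C9, the pair C4 and C6, and the ester link of carbonyl carbon and ring oxygen. C1 now has four carbon neighbours: the trifluoromethyl carbon, the carbonyl carbon, C2 and C4. C7 has its hydrogen, the ring oxygen, C6 and C9. The product is drawn with a defined configuration at these two carbons.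

A bond's progress is the share made of its change in Wiberg bond order from end to end of the path; the energies, electronic, in the gas phase, at B3LYP-D3(BJ)/def2-SVP, count from the complex of the two partners.

The barrier comes to 27.1 kcal/mol, the reaction energy to -32.5 kcal/mol.

At the saddle point C1-C2 measures 2.55 Å (bond order 0.22) and C7-C9 measures 2.07 Å (bond order 0.40).

32%: so far, on the mean, the two forming bonds have come at the saddle point; over 157 steps of the class, computed alike, the median is 33%, and the middle eight tenths run from 31% to 35%: this step lies at the lower edge of that span, within a point of its end.

Cut in two at their median reaction energy, -31.9 kcal/mol, these steps part so: the more downhill half has its saddle points at a median of 32%, the other half at 34%: in this class the bonds have come less far at the saddle points of the more downhill steps; this step is of the more downhill half.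

Beside two other classes computed alike, from the most downhill on, each with its median reaction energy and the median of how far the bonds have come at its saddle points: an oxidation of a sulfide or thiophene at sulfur by a peracid, 78 steps: -41.9 kcal/mol, 26%; this step's class, 157 steps: -31.9 kcal/mol, 33%; a loss of dinitrogen from a 2,5-disubstituted tetrazole to a nitrile imine, 256 steps: +19.1 kcal/mol, 68%.

Within 2 points of the median of this step's class: there lie eight of ten or more of its steps, and so much a next step of the class has to allow for; less far the more downhill that next step is. At the more reliable ωB97M-V/def2-TZVP the median reaction energy for the oxidation of a sulfide or thiophene at sulfur by a peracid would be about -52 kcal/mol in place of -41.9 kcal/mol.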